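`[Cu:5]<-1(<-[P:2](C)(C)C)(<-[CH2:4]=[CH:3]1Cc1c(nc2n(c1C)cc(-c1scc(C)n1)n2)OC)[B:1]1OCCO1`

Both sides of the step keep the trimethylphosphine on Cu5, the dioxaborolane ring on B1, and, on C3, the methylene link to the fused heteroaryl group with its methoxy, methyl and methylthiazole substituents. The step, with the alkene held side-on at copper, is drawn here: `[Cu:5]<-1(<-[P:2](C)(C)C)(<-[CH2:4]=[CH:3]1Cc1c(nc2n(c1C)cc(-c1scc(C)n1)n2)OC)[B:1]1OCCO1>>[Cu:5]([C@@H:3]([CH2:4][B:1]1OCCO1)Cc1c(OC)nc2n(cc(n2)-c2scc(n2)C)c1C)<-[P:2](C)(C)C`. The change drawn is an insertion of an alkene into a copper-boron bond that leaves copper on the inner carbon. As the drawing has it, C4-B1 forms, and Cu5-B1 and Cu5-C4 break. At the start Cu5 holds trimethylphosphine and a boryl group. At the end of the step Cu5 sits on C3 alone among the carbons. OrbMol v2 (a neural network potential) produced both energies and geometries; OrbMol v2 approximates ωB97M-V/def2-TZVPD, and a small network trained at this level on like steps corrected energies and geometries alike. The complex was taken as a singlet at all three points. The drawing set the direction of addition, the calculation did not find it, and the direction that puts Cu5 on C4 is not part of this account. No other reactive group of the molecule was tried.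

The forecaster was given the drawing, the kind of step, the method and a note on the starting form, but no number. The forecaster reasoned that the boryl group was a strong electron donor with an empty orbital on B1, its acidity tempered by the ring oxygens, and that its compact ring offered little bulk. It judged that the electron-rich Cu5-B1 bond would engage the terminal carbon C4 while the empty boron orbital took density from the alkene, placing boron at the unhindered end and copper on C3. It regarded trimethylphosphine as a compact, good donor that kept copper electron-rich, and it took the heteroaryl-methyl substituent on C3 for a spectator that only mildly penalised copper on a secondary carbon. From a well-held alkene complex it therefore expected a moderate barrier rather than a negligible one. It reasoned that exchanging a weak side-on hold and a copper-boron bond for a strong carbon-boron bond and a copper-carbon bond made the step strongly downhill, ending at a roughly linear copper. It expected an early to moderately early saddle point, with Cu5-B1 stretched only a little, as boron stayed partly bound while bridging to C4.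

What does the step cost? The measure is gas-phase electronic energy, from the starting form. The computation yields an activation barrier of 15.3 kcal/mol. The barrier belongs to a single initial conformer. The guess for the barrier, 11.0 kcal/mol, was 4.3 kcal/mol too low. What does the step release? The second minimum sits 16.5 kcal/mol below the first, leaving 31.8 kcal/mol for the reverse step. On end minus start the forecaster named -25.0 kcal/mol, which is 8.5 kcal/mol too low.

The lengths around the metal complete the answer. Cu5-B1 is 2.04 Å both in the reactant form and at the transition state. The guess for Cu5-B1 at the transition state, 2.14 Å, ended up 0.10 Å too long. In the reactant form Cu5-C4 is 2.05 Å, at the transition state 1.98 Å, in the product form 2.92 Å. Cu5-C3 runs from 2.12 Å through 2.01 Å at the saddle point to 1.98 Å. Cu5-P2 reads 2.17 Å in the transition structure, against 2.26 Å in the reactant form and 2.22 Å in the product form. The alkene carbons and the new bond come last. In the reactant form C3-C4 is 1.38 Å, at the saddle point 1.48 Å, in the product form 1.55 Å. C4-B1 is 1.56 Å in the product form. No length is given for C4-B1 at the transition state, where the method is less certain.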